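On the left of `CCC(=O)[C:2](/[CH:8]=[CH:3]\[CH:1]=[CH:5]\C)=[C:9]=O>>CCC(=O)[C:2]1=[CH:8][CH:3]=[CH:1][C@@H:5](C)[C:9]1=O`, C5 bears a methyl group and one hydrogen, and C9 is the ketene carbon, with its oxygen doubly bound and C2 as its neighbour. The step drawn here, read from left to right, is a six-electron ring closure of a dienylketene to a cyclohexa-2,4-dienone.

What stands on C2? It carries a propanoyl group and is double-bonded to C9. A single bond, C2-C8, links it to the chain. In that chain C8-C3 and C1-C5 are the double bonds, and C3-C1 is the single bond between them.

Which bonds change? C9-C5 forms, the one new sigma bond of the step. C9-C2 drops to a single bond. C8-C3 drops to a single bond. C1-C5 drops to a single bond. C2-C8 rises to a double bond. C3-C1 rises to a double bond.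

What is new in the product? `CCC(=O)[C:2]1=[CH:8][CH:3]=[CH:1][C@@H:5](C)[C:9]1=O` holds a six-membered carbocycle. C9 is now a ring carbonyl carbon, and C5 is a stereocentre bearing C9, the methyl group and its hydrogen.

The geometries come from B3LYP-D3(BJ)/def2-SVP; the barriers, electronic energies in the gas phase, count from the reactant at its lowest located minimum. The barrier of this step: 8.4 kcal/mol at B3LYP-D3(BJ)/def2-SVP; 11.4 kcal/mol at ωB97M-V/def2-TZVP; the move, +3.0 kcal/mol. Among the 115 steps of its class computed alike the median move is +2.8 kcal/mol; between +2.0 kcal/mol and +3.5 kcal/mol lie eight of ten: this step lies inside that span. The barrier at ωB97M-V/def2-TZVP of a next step computed alike is estimated by its barrier at B3LYP-D3(BJ)/def2-SVP with the class's median added, give or take 0.8 kcal/mol: of the steps counted, eight of ten or more bear that out. If nothing is added, this step's barrier at B3LYP-D3(BJ)/def2-SVP is 3.0 kcal/mol off the one at ωB97M-V/def2-TZVP; once the median is added the distance is 0.2 kcal/mol (the sum: 11.2 kcal/mol): within the allowance. The 115 steps counted do not include this step.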